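What do the drawn structures say, taken alone? In `C=[C:8](C)/[C:9](O)=[N:4]\[C:3](C)=O` the carbon C9 bears a hydroxyl group, is double-bonded to N4, and is joined to C8, the inner carbon of an alkene that also bears a methyl group and a terminal methylene end. N4 is in turn bonded to C3, the carbonyl carbon of an acetyl group. So the chain runs C8, C9, N4, C3.

What has to happen to reach `C=[C:8](C)[C:3](C)=O` and `O[C:9]#[N:4]`? The bond C3-C8 forms. The bond C9-C8 breaks, and C3-N4 breaks as well. The acetyl carbon is thus handed from nitrogen to the alkene carbon, and the fragment of C9, N4 and the hydroxyl group leaves as a molecule of its own, drawn with a triple bond where the reactant has a double one. At the saddle point the reacting atoms C3, N4, C9 and C8 form a ring of four atoms.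

How high is the climb through such a ring, and at what cost are the products reached? An energy means nothing until its convention is fixed: the level is B3LYP-D3(BJ)/def2-SVP in the gas phase and the energies are given in electronic energy, unless something else is named; a barrier is counted from the minimum at the reactant end of the path. On its own geometries the calculation finds a 95.1 kcal/mol barrier in electronic energy above the minimum at the reactant end of the path at B3LYP-D3(BJ)/def2-SVP in the gas phase. The products' side comes with a reaction energy in electronic energy between the minima at the two ends of the path at B3LYP-D3(BJ)/def2-SVP in the gas phase that comes to 19.8 kcal/mol.

How much of this number belongs to the level that produced it? The saddle point and the minima on both sides stay as optimised, and the other levels are single points on them. Take the same name minus its dispersion term: the step then has a 96.6 kcal/mol barrier in electronic energy above the minimum at the reactant end of the path at B3LYP/def2-SVP//B3LYP-D3(BJ)/def2-SVP in the gas phase. As a shift, going from B3LYP-D3(BJ)/def2-SVP to B3LYP/def2-SVP//B3LYP-D3(BJ)/def2-SVP, in electronic energy in the gas phase, raises the barrier, counted from the minimum at the reactant end of the path, by 1.5 kcal/mol. Between the ends of the path this level has a reaction energy in electronic energy between the minima at the two ends of the path at B3LYP/def2-SVP//B3LYP-D3(BJ)/def2-SVP in the gas phase that comes to 20.7 kcal/mol.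

What does the remaining level give? Here the single points yield a 95.0 kcal/mol barrier in electronic energy above the minimum at the reactant end of the path at M06-2X/def2-TZVP//B3LYP-D3(BJ)/def2-SVP in the gas phase, alongside a reaction energy in electronic energy between the minima at the two ends of the path at M06-2X/def2-TZVP//B3LYP-D3(BJ)/def2-SVP in the gas phase that comes to 16.7 kcal/mol. Set against the geometry's own level, going from B3LYP-D3(BJ)/def2-SVP to M06-2X/def2-TZVP//B3LYP-D3(BJ)/def2-SVP, in electronic energy in the gas phase, moves the barrier, counted from the minimum at the reactant end of the path, by 0.1 kcal/mol, which counts as about the same.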